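The forecaster had before it the drawn structures, the four bonds marked as changing, and the method that would be applied; it had no geometry of the saddle point and no energy. The reactant is `C[N:1](C)[C:4](=O)C[NH:7][C:2](=O)O`. In it N1 carries two methyl groups and is bonded to the carbonyl carbon C4, which is joined through one methylene group to N7, and N7 is bonded in turn to C2, the carbon of the terminal acid group. The products are `O=[C:4]1C[NH:7]1`, a ring of three atoms made of a carbonyl carbon, a methylene carbon and a nitrogen, and `C[N:1](C)[C:2](=O)O`. Reading the two sides against each other, N1-C2 forms and N7-C4 forms, while N7-C2 breaks and N1-C4 breaks. The two nitrogens exchange their carbonyl carbons, and the reacting atoms N1, C2, N7 and C4 make up a ring of four atoms at the transition state.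

From this the forecaster reasoned that both breaking bonds are amide-type linkages whose conjugation would have to be given up on the way to the saddle point. It thought that no proton shuttle and no spare lone pair was at hand to ease the exchange. The forecaster pictured the two nitrogens handing over their bonds in a rectangular arrangement, which it expected to give poor orbital overlap. On the energy of the barrier it therefore expected a very high value. The forecaster also judged the small-ring product to be costly, so that the reaction should run strongly against the energy gradient. It inferred that the transition state should lie late on the path. The new bond from N7 to C4 was expected to be already fairly short there, and the old bond from N7 to C2 was expected to be largely broken.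

Geometry comes first in the calculation. At the outset the optimised reactant has N7-C2 at 1.36 Å at the reactant end of the path and N1-C4 at 1.37 Å. The saddle point carries a single imaginary frequency of 421i cm-1, and within that mode N7-C2 makes up 68% of the stretching of the four forming and breaking bonds in the imaginary mode. The closing bond of the small ring appears there as N7-C4 at 1.57 Å at the transition state. For this distance, the forecast of 1.75 Å for N7-C4 is 0.18 Å longer than the calculated value. The bond that N7 gives up is found as N7-C2 at 1.89 Å. The forecast of 2.05 Å for N7-C2 is 0.16 Å longer than the calculated value. The other pair of the four-membered array completes the geometry, with N1-C2 at 1.55 Å and N1-C4 at 1.68 Å.

How far each bond has come is a separate question from its length, and it needs a definition: by bond order is meant the Wiberg bond order in the IAO basis, by charge the IAO charge, at B3LYP-D3(BJ)/def2-SVP. On that measure N7-C4 has covered 60% of the way to its product bond order at the transition state, and N7-C2 has covered 66% of the way to its product bond order. For the dimethylamino nitrogen, N1-C2 has covered 65% of the way to its product bond order, and N1-C4 has covered 50% of the way to its product bond order. Over the whole set, the four forming and breaking bonds have made 60% of their change in bond order on average. As to where the saddle point lies on the path, the blind forecast that the transition state would be late holds: the saddle point is late. The course of the path is also characterised: the path runs in two stages through a single transition state, with no minimum between them.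

The energies remain, and a convention is needed for them: unless something else is named, an energy here is an electronic energy at ωB97M-V/def2-TZVP on geometries from B3LYP-D3(BJ)/def2-SVP in the gas phase, and a barrier is counted from the minimum at the reactant end of the path. The two ends of the path are separated by a reaction energy in electronic energy between the minima at the two ends of the path at ωB97M-V/def2-TZVP//B3LYP-D3(BJ)/def2-SVP in the gas phase that comes to 46.0 kcal/mol. Two further functionals were applied to the same geometries, one returning an 83.6 kcal/mol barrier in electronic energy above the minimum at the reactant end of the path at B3LYP-D3(BJ)/def2-SVP in the gas phase. The second returns an 80.0 kcal/mol barrier in electronic energy above the minimum at the reactant end of the path at M06-2X/def2-TZVP//B3LYP-D3(BJ)/def2-SVP in the gas phase. The reference method of this discussion yields an 81.0 kcal/mol barrier in electronic energy above the minimum at the reactant end of the path at ωB97M-V/def2-TZVP//B3LYP-D3(BJ)/def2-SVP in the gas phase. Set against that figure, the blind forecast of 70.0 kcal/mol for the barrier in electronic energy above the minimum at the reactant end of the path at ωB97M-V/def2-TZVP//B3LYP-D3(BJ)/def2-SVP in the gas phase lies 11.0 kcal/mol under the calculated value.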